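`C[C@@H:5](c1ccoc1)[OH:7].C[N:1]=[CH2:9]>>C[C:5](c1ccoc1)=[O:7].C[NH:1][CH3:9]`

`C[C@@H:5](c1c(F)c(F)c(F)c(F)c1F)[OH:7].C[N:1]=[CH2:9]>>C[C:5](c1c(F)c(F)c(F)c(F)c1F)=[O:7].C[NH:1][CH3:9]`

The two reactions drawn here belong to one class: read from left to right, each is an uncatalysed transfer of two hydrogens from an alcohol to an imine.

The single change between the two structures is the group on C5: a 3-furyl ring in the 3-furyl member, a pentafluorophenyl ring in the pentafluorophenyl member. The 3-furyl group is a five-membered ring of four carbons and one oxygen, attached through a ring carbon that is not bonded to the ring oxygen. The pentafluorophenyl group is a six-membered carbon ring with a fluorine on each of its five remaining carbons. In both members the alcohol is a secondary one: C5 carries a methyl group, the ring, the hydroxyl oxygen O7 with its hydrogen H7, and the hydrogen H5. The partner is the same imine in both, with a methyl group on N1 and a methylene end at C9. Two bonds form, H5-C9 and H7-N1, and two break, H5-C5 and O7-H7. C5-O7 rises to a double bond and C9-N1 drops to a single bond. The changed group sits directly on C5, a reacting atom that loses a bond; its own ring atoms take part in none of the bond changes as drawn. The products are a ketone, with C5 as its carbonyl carbon between the methyl group and the ring, and dimethylamine, in which N1 bears the former H7 and C9 has become a methyl group through the former H5.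

Two barriers that lie 1.0 kcal/mol or less apart count as too close to call; both kinds of energy rest on the geometries computed at B3LYP-D3(BJ)/def2-SVP, and the harmonic frequencies are computed there too; the barriers are given at B3LYP-D3(BJ)/def2-SVP, in the gas phase, all of them; the zero of both barriers is the separated molecules; to get the zero-point-corrected energy, the harmonic vibrations' zero-point energy is added to the electronic energy.

The 3-furyl member's barrier stands at 16.1 kcal/mol and the pentafluorophenyl member's at 17.7 kcal/mol in electronic energy; between the two lies a gap of 1.6 kcal/mol, the 3-furyl member being the lower.

In the zero-point-corrected energy the calculation gives 13.8 kcal/mol for the 3-furyl member and 15.6 kcal/mol for the pentafluorophenyl member: the 3-furyl member has the lower barrier, by 1.8 kcal/mol.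

From electronic energy to the zero-point-corrected energy the 3-furyl member's barrier moves by -2.3 kcal/mol and the pentafluorophenyl member's by -2.1 kcal/mol; the gap, the pentafluorophenyl member's barrier less the 3-furyl member's, goes from +1.6 kcal/mol to +1.8 kcal/mol: a move of 0.2 kcal/mol.

With 192 pairs of 189 reactions of this class counted, a gap moves by 0.2 kcal/mol in the median where a barrier moves by 1.6 kcal/mol (sizes alone), and by 0.6 kcal/mol or less in eight pairs of ten; of the 103 pairs with a called gap in electronic energy the order is the same in the zero-point-corrected energy for 94, the other way round for none and too close to call for 9; this pair is one of those counted.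

Where a further pair of the class comes in, take the gap in electronic energy as the estimate of the gap in the zero-point-corrected energy, usually to within 0.6 kcal/mol; a single barrier is another matter: its median move, 1.6 kcal/mol, is at least twice the gap's, 0.2 kcal/mol; the 0.6 kcal/mol comes from the spread of the gaps' moves and says nothing of the error of the harmonic treatment.

This pair's own move of the gap, 0.2 kcal/mol, lies within the 0.6 kcal/mol that covers eight cases of ten; the 3-furyl member has the lower barrier in electronic energy and in the zero-point-corrected energy alike: the order holds.

How often such an estimate holds was counted on some computed cases of the class; for further cases it may hold less often.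

On the same geometries the more reliable ωB97M-V/def2-TZVP gives electronic barriers of 27.1 kcal/mol for the 3-furyl member and 28.7 kcal/mol for the pentafluorophenyl member.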